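`O=C1CC[N+:1](=[CH2:3])[N-:7]1.COB(OC)[C:9]#[CH:5]>>COB(OC)[C:9]1=[CH:5][CH2:3][N:1]2CCC(=O)[N:7]21`

`O=C1CC[N+:1](=[CH2:3])[N-:7]1.CC(C)(C)[C:9]#[CH:5]>>CC(C)(C)[C:9]1=[CH:5][CH2:3][N:1]2CCC(=O)[N:7]21`

Read from left to right, both reactions drawn here are of one class: each is a 1,3-dipolar cycloaddition of an azomethine imine to an alkyne.

The single change between the two structures is the group on C9 of the alkyne: the dimethoxyboryl member carries a boron atom with two methoxy groups there, and the tert-butyl member a carbon with three methyl groups. The other partner is one and the same molecule in both reactions. It is a five-membered ring of three carbons and two neighbouring nitrogens, N1 and N7, with a carbonyl group on the ring carbon next to N7. N1 bears the positive charge and a double bond to the outer methylene carbon C3; N7 bears the negative charge. The alkyne is terminal: C5 holds a hydrogen, and C9 holds the changed group. In both reactions two bonds form, C3-C5 and N7-C9. No bond breaks. C3-N1 drops to a single bond, and the C5-C9 triple bond becomes a double bond. The changed group stands directly on a reacting atom, C9, which gains the new bond to N7. Each product is neutral and has two five-membered rings that share N1 and N7. The new ring runs N1, C3, C5, C9, N7, holds the double bond between C5 and C9, and carries the dimethoxyboryl or the tert-butyl group on C9.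

A barrier means, for both members, the height above the separated molecules; the kind of energy and the medium stay the same throughout: electronic energy, in the gas phase; gaps of 1.0 kcal/mol or less are left uncalled; each structure is the one optimised at B3LYP-D3(BJ)/def2-SVP, whatever the level of its energy. At M06-2X/def2-TZVP one finds a barrier of 5.4 kcal/mol for the dimethoxyboryl member and of 10.8 kcal/mol for the tert-butyl member, a gap of 5.4 kcal/mol with the dimethoxyboryl member as the lower. At ωB97M-V/def2-TZVP, the dimethoxyboryl member has a barrier of 4.4 kcal/mol and the tert-butyl member one of 9.6 kcal/mol: the two lie 5.2 kcal/mol apart, and the dimethoxyboryl member has the lower barrier. The barriers move by -1.0 kcal/mol for the dimethoxyboryl member and by -1.2 kcal/mol for the tert-butyl member between M06-2X/def2-TZVP and ωB97M-V/def2-TZVP; with its sign, as the tert-butyl member's barrier less the dimethoxyboryl member's, the gap reads +5.4 kcal/mol and then +5.2 kcal/mol: a move of 0.2 kcal/mol. Among 158 counted pairs that 167 reactions of the class form, 1.0 kcal/mol is the median size of a barrier's move and 0.2 kcal/mol that of a gap's; eight of ten gaps move by 0.3 kcal/mol or less; 119 of the pairs have a gap that is called at M06-2X/def2-TZVP: at ωB97M-V/def2-TZVP the order is kept in 119 of these, turned round in none and too close to call in none; this pair is one of those counted. If a further pair of this class is in question, the gap at M06-2X/def2-TZVP carries over to ωB97M-V/def2-TZVP as it is, within 0.3 kcal/mol in eight cases of ten; a single barrier is another matter: its median move, 1.0 kcal/mol, is at least twice the gap's, 0.2 kcal/mol; how true either level is lies outside these numbers. For this pair the gap's move is 0.2 kcal/mol: within the 0.3 kcal/mol that covers eight cases of ten; and the order stands: the lower barrier is the dimethoxyboryl member's at M06-2X/def2-TZVP and at ωB97M-V/def2-TZVP.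

How often such an estimate holds was counted on some computed cases of the class; for further cases it may hold less often.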